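The question is which bonds change in the reaction `FC(F)(F)c1ccc(-[c:9]2[n:3][n:1][n:2](-c3ccccc3)[n:4]2)cc1>>FC(F)(F)c1ccc([C:9]#[N+:4][N-:2]c2ccccc2)cc1.[N:3]#[N:1]`, and what barrier the calculation gives for this step.

The ring carbon C9 carries a phenyl ring with a trifluoromethyl group in the para position, and the ring nitrogen N2 carries an unsubstituted phenyl group. The other three ring atoms, N1, N3 and N4, carry no substituent. As drawn, from left to right, this step is a loss of dinitrogen from a 2,5-disubstituted tetrazole to a nitrile imine.

The reactant is a neutral tetrazole, a five-membered ring of one carbon and four nitrogens, linked in the order C9, N3, N1, N2, N4 and back to C9. Two ring bonds break: C9-N3 and N2-N1. The first of these joins the carbon to its neighbour N3, and the second joins the substituted nitrogen to its neighbour N1. Atoms N1 and N3 are bonded to each other in the ring, and breaking these two bonds opens the ring and releases that pair of adjacent nitrogens as one small molecule.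

Two products result. The small molecule is dinitrogen, with N1-N3 drawn as its triple bond. The other product is an open chain of three atoms, C9, N4 and N2, in that order. In this chain C9-N4 is drawn as a triple bond, N4 bears a formal positive charge, and N2 bears a formal negative charge and keeps its phenyl group. C9 keeps its substituted phenyl ring.

Electronic energies in the gas phase, barriers from the minimum at the reactant end of the path; both levels on geometries from B3LYP-D3(BJ)/def2-SVP. Between B3LYP-D3(BJ)/def2-SVP and ωB97M-V/def2-TZVP this step's barrier moves by +9.0 kcal/mol: from 39.0 kcal/mol to 48.0 kcal/mol. For that change the class's median is +7.5 kcal/mol over 40 steps computed alike; eight of ten lie between +7.2 kcal/mol and +7.8 kcal/mol; this step lies over the upper end of that span. A next step of this class computed alike: its barrier at B3LYP-D3(BJ)/def2-SVP plus the class's median, give or take 0.3 kcal/mol, is what to expect at ωB97M-V/def2-TZVP: it held in eight of ten or more of these steps. For this step the sum did not come within the allowance: 46.5 kcal/mol, 1.5 kcal/mol from its barrier at ωB97M-V/def2-TZVP.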